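Take `C[N:7]=[N+:3]=[N-:1].CCS(=O)(=O)[C:8]#[N:2]>>CCS(=O)(=O)[c:8]1[n:7](C)[n:3][n:1][n:2]1`. Which bonds have to be made, and which broken? N7-C8 forms, joining the methyl-bearing nitrogen of the azide to the nitrile carbon. N1-N2 forms as well, joining the terminal azide nitrogen to the nitrile nitrogen. No bond is drawn as breaking. The product carries a ring of five atoms, with the methyl group on one nitrogen and the ethylsulfonyl group on the carbon. The step drawn here, read from left to right, is a 1,3-dipolar cycloaddition of an organic azide to a nitrile.

What has to be known before any barrier can be read? Where the structures come from. The saddle point and the minima on both sides were optimised at B3LYP-D3(BJ)/def2-SVP, and every other level here is a single point on those geometries. Three questions stay open. How far does the barrier differ from that level to each other level? How high is the barrier at each? And what is the reaction energy at each? Energies are given in electronic energy at B3LYP-D3(BJ)/def2-SVP in the gas phase, unless something else is named, and a barrier is counted from the separated molecules.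

Take the shifts before the barriers, one level at a time. Start with the two levels that share their functional's name with the level of the geometries. Set against B3LYP-D3(BJ)/def2-SVP, B3LYP/6-31G(d)//B3LYP-D3(BJ)/def2-SVP raises the barrier, counted from the separated molecules, by 8.0 kcal/mol, both in electronic energy in the gas phase (this shift includes the effect of dropping the dispersion correction). For the second of the pair, set against B3LYP-D3(BJ)/def2-SVP, B3LYP-D3(BJ)/def2-TZVP//B3LYP-D3(BJ)/def2-SVP raises the barrier, counted from the separated molecules, by 6.9 kcal/mol, both in electronic energy in the gas phase.

Three levels remain, and each faces the same question. Next in line, set against B3LYP-D3(BJ)/def2-SVP, M06-2X/def2-TZVP//B3LYP-D3(BJ)/def2-SVP raises the barrier, counted from the separated molecules, by 9.7 kcal/mol, both in electronic energy in the gas phase. Then, set against B3LYP-D3(BJ)/def2-SVP, ωB97M-V/def2-TZVP//B3LYP-D3(BJ)/def2-SVP raises the barrier, counted from the separated molecules, by 8.1 kcal/mol, both in electronic energy in the gas phase. And for the third of them, set against B3LYP-D3(BJ)/def2-SVP, ωB97X-D/6-311+G(d,p)//B3LYP-D3(BJ)/def2-SVP raises the barrier, counted from the separated molecules, by 6.4 kcal/mol, both in electronic energy in the gas phase.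

With the shifts in hand, what are the barriers themselves? In the calculation, keeping the structures of the saddle point and of the minima on both sides as B3LYP-D3(BJ)/def2-SVP gave them, the barrier in electronic energy above the separated molecules in the gas phase is 6.2 kcal/mol at B3LYP-D3(BJ)/def2-SVP, 14.2 kcal/mol at B3LYP/6-31G(d), 13.1 kcal/mol at B3LYP-D3(BJ)/def2-TZVP, 15.9 kcal/mol at M06-2X/def2-TZVP, 14.3 kcal/mol at ωB97M-V/def2-TZVP and 12.6 kcal/mol at ωB97X-D/6-311+G(d,p).

That leaves the two ends of the path: what separates the two sides once each molecule has relaxed? The step carries a -43.7 kcal/mol reaction energy in electronic energy between the separate, relaxed molecules of the two sides at B3LYP-D3(BJ)/def2-SVP in the gas phase. Next stand a -37.2 kcal/mol reaction energy in electronic energy between the separate, relaxed molecules of the two sides at B3LYP/6-31G(d)//B3LYP-D3(BJ)/def2-SVP in the gas phase and a -35.1 kcal/mol reaction energy in electronic energy between the separate, relaxed molecules of the two sides at B3LYP-D3(BJ)/def2-TZVP//B3LYP-D3(BJ)/def2-SVP in the gas phase. The calculation then assigns the step a -40.5 kcal/mol reaction energy in electronic energy between the separate, relaxed molecules of the two sides at M06-2X/def2-TZVP//B3LYP-D3(BJ)/def2-SVP in the gas phase. For the remaining levels the step carries a -42.9 kcal/mol reaction energy in electronic energy between the separate, relaxed molecules of the two sides at ωB97M-V/def2-TZVP//B3LYP-D3(BJ)/def2-SVP in the gas phase and a -44.5 kcal/mol reaction energy in electronic energy between the separate, relaxed molecules of the two sides at ωB97X-D/6-311+G(d,p)//B3LYP-D3(BJ)/def2-SVP in the gas phase.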